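Where on its path does the saddle point of `O=[C:3]([N:6]=[N+:2]=[N-:8])[C:4](F)(F)F>>[N:8]#[N:2].O=[C:3]=[N:6][C:4](F)(F)F` lie, how does that position go with the reaction energy, and does this step go with its class?

Three bonds have to be made or broken: C4-N6 forms, C4-C3 breaks and N6-N2 breaks. Two bonds change their order in the same step: C3-N6 rises to a double bond, and N2-N8, drawn double in the reactant, is drawn triple in the product.

As drawn, from left to right, this step is a Curtius rearrangement.

The reactant is trifluoroacetyl azide, `[N-:8]=[N+:2]=[N:6][C:3](=O)[C:4](F)(F)F`, one molecule of nine atoms with no hydrogen in it. Its carbonyl carbon, C3, has three neighbours: the oxygen, the trifluoromethyl carbon C4 and the azide nitrogen N6. The azide group is the chain of N6, N2 and N8, with a formal positive charge on N2 and a formal negative charge on N8. The other end of the molecule is the trifluoromethyl group, in which C4 carries three fluorine atoms.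

Two molecules stand on the right. One is dinitrogen, `[N:8]#[N:2]`, made of N2 and N8. The other is trifluoromethyl isocyanate, `O=C=NC(F)(F)F`, which holds the remaining atoms. Neither product carries a formal charge as drawn, and all nine atoms of the reactant reappear in the two products.

Now the reacting atoms, one at a time. C3 starts with three neighbours and ends with two, the oxygen and N6, and it stands between them as the central carbon of the isocyanate. The oxygen stays on C3 on both sides of the arrow. N6 has two neighbours on each side, and one of them is exchanged: in the reactant they are C3 and N2, in the product C3 and C4. N6 bears no other group on either side. C4 keeps its three fluorine atoms throughout, and the trifluoromethyl group starts on C3 and ends on N6. N2 and N8 stay bonded to each other and part from the rest of the molecule as one unit.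

At B3LYP-D3(BJ)/def2-SVP in the gas phase: electronic energies, counted from the minimum at the reactant end of the path; a bond's progress is the share made of its change in Wiberg bond order between the path's two ends. 41.0 kcal/mol up to the saddle point, -56.8 kcal/mol from end to end of the path. The saddle point in numbers: C4-N6 2.23 Å (bond order 0.15), C4-C3 1.68 Å (bond order 0.64) and N6-N2 1.88 Å (bond order 0.39). On the mean the three forming and breaking bonds have come 38% of their way at the saddle point; the 165 steps of its class computed alike show a median of 35%, eight of ten between 33% and 36%: this step lies over the upper end of that span. Of these steps the half with a reaction energy of -47.7 kcal/mol or under has its saddle points at a median of 35%, the other half at 35%: in this class the two halves do not part clearly; this step is of the more downhill half. Three classes, computed alike and ordered by their median reaction energies, each with that median and, behind it, the median of how far the bonds have come at its saddle points: this step's class, 165 steps: -47.7 kcal/mol, 35%; a 1,3-dipolar cycloaddition of an azimine to an alkene, 45 steps: -26.9 kcal/mol, 39%; an ester pyrolysis (syn elimination of an acid from a carboxylic or carbonic ester), 54 steps: +9.6 kcal/mol, 53%. This step's barrier is better taken from ωB97M-V/def2-TZVP, which on the same geometries gives 32.4 kcal/mol. For steps of this kind ωB97M-V/def2-TZVP puts the reaction energy about 8 kcal/mol lower than B3LYP-D3(BJ)/def2-SVP does, which would make it about -65 kcal/mol for this step. At ωB97M-V/def2-TZVP the median reaction energy for this step's class would be about -56 kcal/mol in place of -47.7 kcal/mol.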